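`[H]/[N:6]=[CH:5]/C.[H]/N=[C:2](\C)[OH:7]`

C2-N6, O7-C5, C2-O7: which of these bonds have to be made, and which broken? Read the answer off the reaction as drawn: `[H]/[N:6]=[CH:5]/C.[H]/N=[C:2](\C)[OH:7]>>[H]/N=[C:2](\C)[NH:6][CH:5](C)[OH:7]`. What changes in this step is this: a carbon-nitrogen bond forms, a carbon-oxygen bond forms, a carbon-oxygen bond breaks and a carbon-nitrogen double bond becomes a single bond; the class of this step holds steps that start from two molecules, taken from a public data set and computed anew, that share one pattern of such changes with it. Membership goes by the changing bonds and by which of them share an atom, not by what else the molecules bear; the largest member has 10 non-hydrogen atoms.

Take the two molecules in turn. One is an imine: N6 carries one hydrogen and is double-bonded to C5, and C5 carries one hydrogen and a methyl group. The other is an imidic acid: C2 carries a methyl group, a hydroxyl group through O7, and a double bond to a nitrogen that bears one hydrogen. Which atoms have to meet, then? You join the imine nitrogen to the acid carbon: C2-N6 forms. What becomes of the oxygen? C2-O7 breaks and O7-C5 forms, a new bond from that oxygen to the imine carbon. And the double bond of the imine? C5-N6 drops to a single bond. Where is the ring in all this? At the saddle point the reacting atoms C2, N6, C5 and O7 form a ring of four atoms. In the product you find two new bonds: N6 now links C2 and C5, and C5 now bears the hydroxyl group of O7 beside its methyl group and its hydrogen, while C2 has N6 where O7 stood.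

Measured from the separated molecules, the two barriers share one level, B3LYP-D3(BJ)/def2-SVP, which also gave geometries and harmonic frequencies; each gas counts as ideal, 1 atm, 298.15 K; in this class two molecules meet at the saddle point. Three terms lead from the electronic barrier to the free energy of activation: zero-point energy, thermal enthalpy, and minus the temperature times the entropy, each as a change. A correction of +13.2 kcal/mol leads from this step's barrier of 55.2 kcal/mol in electronic energy to 68.4 kcal/mol in free energy. The entropy term alone comes to +13.5 kcal/mol: at the saddle point two molecules move as one unit, and free motion has turned into vibration. 65 steps counted for the class: a median correction of +12.3 kcal/mol, four in five between +10.7 kcal/mol and +14.0 kcal/mol; this step's correction lies inside that range. With 12.3 kcal/mol added, the electronic barrier met the barrier in free energy within 1.7 kcal/mol in at least four of five counted steps; the same serves for a further step of the class. Checked on this step itself: 67.5 kcal/mol from the rule, 68.4 kcal/mol from the calculation, a distance of 0.9 kcal/mol, inside the margin.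

How often such an estimate holds was counted on some computed cases of the class; for further cases it may hold less often.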